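`C[Si](C)(C)[C@H:3]1[CH:7]=[CH:8][O:6]1>>C[Si](C)(C)/[CH:3]=[CH:7]\[CH:8]=[O:6]`

`c1cncc([C@H:3]2[CH:7]=[CH:8][O:6]2)c1>>c1cncc(/[CH:3]=[CH:7]\[CH:8]=[O:6])c1`

Read from left to right, both reactions drawn here are of one class: each is a four-electron ring opening of a 2H-oxete.

What stays the same in the trimethylsilyl member and the 3-pyridyl member is the ring: a four-membered ring of one oxygen and three carbons, with one carbon-carbon double bond in it. O6 is bonded to C3 and to C8, C8 is double-bonded to C7, and C7 is bonded to C3. C3 is the one saturated ring carbon, and it carries a hydrogen and the group. The bond changes are shared as well. O6-C3 breaks, and that opens the ring; no new bond forms between atoms that were apart. O6-C8 rises to a double bond, C7-C3 rises to a double bond, and C8-C7 drops to a single bond. The one thing changed is the group on C3. In the trimethylsilyl member it is a silicon bearing three methyl groups, joined to C3 through that silicon. In the 3-pyridyl member it is a pyridine ring, joined to C3 through a ring carbon one atom removed from the ring nitrogen. Either way the group sits directly on C3, an end of the bond that breaks. Each product is an open-chain unsaturated aldehyde, with C8 as the aldehyde carbon, and the group and C8 are drawn on the same side of the C7-C3 double bond.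

One set of geometries, from B3LYP-D3(BJ)/def2-SVP, serves both levels; the two barriers have one kind of zero: the reactant at its lowest located minimum; every barrier below is an electronic energy in the gas phase; no lower barrier is named where the two lie within 1.0 kcal/mol.

The barriers at M06-2X/def2-TZVP are 29.7 kcal/mol for the trimethylsilyl member and 32.4 kcal/mol for the 3-pyridyl member: the two lie 2.7 kcal/mol apart, and the trimethylsilyl member has the lower barrier.

At ωB97M-V/def2-TZVP the calculation gives 26.6 kcal/mol for the trimethylsilyl member and 29.5 kcal/mol for the 3-pyridyl member; between the two lies a gap of 2.9 kcal/mol, the trimethylsilyl member being the lower.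

Going from M06-2X/def2-TZVP to ωB97M-V/def2-TZVP, the barrier of the trimethylsilyl member moves by -3.1 kcal/mol, that of the 3-pyridyl member by -2.9 kcal/mol: the gap (the 3-pyridyl member's barrier less the trimethylsilyl member's) goes from +2.7 kcal/mol to +2.9 kcal/mol and so moves by 0.2 kcal/mol.

For the 368 pairs counted in this class, which 264 reactions make up, by size, the median move is 2.6 kcal/mol for a barrier and 0.2 kcal/mol for a gap, and eight gaps of ten move by 0.4 kcal/mol or less; among the 296 pairs with a called gap at M06-2X/def2-TZVP the order is the same at ωB97M-V/def2-TZVP for 288, the other way round for none and too close to call for 8; this pair is one of those counted.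

Where a further pair of the class comes in, the gap at M06-2X/def2-TZVP carries over to ωB97M-V/def2-TZVP as it is, within 0.4 kcal/mol in eight cases of ten; a single barrier is another matter: its median move, 2.6 kcal/mol, is at least twice the gap's, 0.2 kcal/mol; these numbers are on the change of level alone, not on how true either level is.

Worked on this pair: a move of 0.2 kcal/mol, within the 0.4 kcal/mol that eight of ten keep; the trimethylsilyl member has the lower barrier at M06-2X/def2-TZVP and at ωB97M-V/def2-TZVP alike: the order holds.

How often such an estimate holds was counted on some computed cases of the class; for further cases it may hold less often.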